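`Br[C:4]#[N+:8][O-:5].FC(F)[C:9](C(F)(F)F)=[O:6]`

A bromine atom sits on C4 of the nitrile oxide `Br[C:4]#[N+:8][O-:5]`, where C4 is triply bonded to N8 and N8 carries O5; the drawing puts a formal positive charge on N8 and a formal negative charge on O5. The partner is the ketone `FC(F)[C:9](C(F)(F)F)=[O:6]`, whose carbonyl carbon C9 bears a difluoromethyl group and a trifluoromethyl group and is double-bonded to O6. The right-hand side is the single molecule `FC(F)[C@@:9]1(C(F)(F)F)[O:5][N:8]=[C:4](Br)[O:6]1`. As drawn, from left to right, this step is a 1,3-dipolar cycloaddition of a nitrile oxide to a carbonyl group. In the product two bonds are new: C4-O6 joins the nitrile oxide carbon to the carbonyl oxygen, and O5-C9 joins the nitrile oxide oxygen to the carbonyl carbon. O6-C9 drops to a single bond. C4-N8 is drawn as a double bond on the product side. No pair of bonded atoms comes apart. The product's ring has five atoms: C9, O5, N8, C4 and O6. C9 there has four different substituents, namely O5, O6, the difluoromethyl group and the trifluoromethyl group, and the drawing specifies one configuration at that centre. C4 carries bromine, N8 and O6. The product is drawn with no formal charges. All energies are electronic energies in the gas phase; by reaction energy is meant the difference between the separate, relaxed molecules of the two sides; only the level of the energy changes: the geometries are those of B3LYP-D3(BJ)/def2-SVP. This step's reaction energy reads -41.5 kcal/mol at B3LYP-D3(BJ)/def2-SVP and -49.5 kcal/mol at ωB97M-V/def2-TZVP; that is a shift of -8.0 kcal/mol. In this class, with 73 steps counted, the median shift is -7.9 kcal/mol, with eight of ten between -9.0 kcal/mol and -6.8 kcal/mol; this step, one of those counted, lies inside that span. For a further step of this class, the estimate of the reaction energy at ωB97M-V/def2-TZVP is the value at B3LYP-D3(BJ)/def2-SVP less 7.9 kcal/mol; the margin is 1.1 kcal/mol (how far the span above reaches from its median); the margin is on the shift between the two levels alone, not on how accurate either level is. Worked on this step, -41.5 kcal/mol less 7.9 kcal/mol makes -49.4 kcal/mol; the calculation at ωB97M-V/def2-TZVP has -49.5 kcal/mol; 0.1 kcal/mol apart, inside the margin.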